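What barrier and what bond lengths should I take away for this step: `c12ccc(cc2c(Br)c(o1)-c1c(cccc1)NS(C(F)(F)F)(=O)=O)Cn1c(CC)n[c:1]([Cl:8])c1C(NCC)=O.C[NH:2]C>>[c:1]1(nc(n(c1C(=O)NCC)Cc1ccc2oc(-c3c(NS(=O)(=O)C(F)(F)F)cccc3)c(Br)c2c1)CC)[NH+:2](C)C.[Cl-:8]`?

The forecaster reasoned that two neutral molecules would give a charged ammonium group paired with a chloride ion, with no base to remove the proton on N2. The forecaster argued that creating separated charge from neutral partners would be very costly. The forecaster judged that the imidazole ring would be a poor acceptor of electrons. Some help should come from the neighbouring ring nitrogen, which could take up negative charge, and from the adjacent carboxamide group, which should withdraw electrons. The forecaster also expected that carboxamide to reach the departing chloride and the hydrogen on N2 directly, and that this contact would lower the barrier. Even so, the forecaster expected the cost of the charge to outweigh that help. The forecaster pictured a late transition state because the ring would be reluctant to accept electrons. The forecaster inferred that C1-N2 would be nearly formed and that C1-Cl8 would be clearly stretched.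

Now let us read the drawing itself, slowly. The ring that carries C1 has five atoms, two of them nitrogen. C1 bears Cl8, and one neighbour of C1 is the ring carbon with the carboxamide group. C1-N2 forms and C1-Cl8 breaks, while N2 keeps its hydrogen, so the product carries a positive charge on N2 beside a chloride ion.

In kind, the step is an attack of a neutral amine at a chlorine-bearing heteroaryl carbon.

OrbMol v2 (a neural network potential) produced both geometries and energies. The scale is gas-phase electronic energy, from the separated molecules, if nothing else is said.

How high is the step, then? The calculation assigns it a barrier that comes to 28.2 kcal/mol. The blind guess of 38.0 kcal/mol for the barrier came out 9.8 kcal/mol too high. The barrier rests on one starting conformer.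

Now we can look at the transition state itself. GFN2-xTB yielded the Wiberg bond orders and the charges. How has charge moved between the two partners? Here the substrate has taken up charge at the saddle point, and the dimethylamine has given up charge at the saddle point. And how far have the two bonds come? The optimised structure has C1-N2 with a bond order of 0.53 in the transition structure, beside C1-Cl8 with a bond order of 0.76.

Lengths are what you asked about, so take the new bond. Its computed values are C1-N2 measuring 1.46 Å at the end of the path, beside a C1-N2 length of 1.76 Å in the transition state. The forecast of 1.70 Å for C1-N2 lay 0.06 Å too short.

The bond to chlorine remains. In the computed structures we find a C1-Cl8 length of 1.72 Å at the path's reactant end, beside C1-Cl8 of length 1.92 Å at the saddle. The guess of 2.30 Å for C1-Cl8 was 0.38 Å too long. The potential imitates ωB97M-V with def2-TZVPD. The energy of the saddle point was lowered by three tenths of a kcal/mol, a shift fitted to DFT on like steps.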